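Looking at the two structures, a forecaster would first notice that the oxygen is already attached to boron, so that no bond to oxygen should need to break. The step as drawn is `C[C@H](c1ccc(Cl)cc1)[CH:8]=[O+:2][BH3-:3]>>C[C@H](c1ccc(Cl)cc1)[CH2:8][O:2][BH2:3]`. As drawn, from left to right, this step is a hydride shift from boron to carbon in the Lewis adduct of a borane and a carbonyl compound.

What can be read off the drawing? On the left, C8 is double-bonded to O2, which carries a formal positive charge and is joined to B3. B3 carries a formal negative charge and holds H3 among its three hydrogens. C8 bears one hydrogen and the carbon that carries a methyl group and a para-chlorophenyl ring. On the right, the former H3 sits on C8, O2 is joined to C8 and B3 by single bonds, and B3 is neutral. The bond H3-C8 forms and the bond B3-H3 breaks.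

What can be reasoned from this alone, before any number is at hand? The forecaster reasoned that coordination to boron had already activated C8. It reasoned that the borane wanted to shed its negative charge. The forecaster argued that the chlorine-bearing aryl ring would make C8 a little more electrophilic. The forecaster concluded that these features should keep the barrier down. The forecaster pictured a ring through B3, H3, C8 and O2 at the transition state. It expected B3-H3 to be stretched and H3-C8 to be still long. The forecaster reasoned that a step releasing energy and a hydride crossing a ring would pull opposite ways. The transition state should then sit midway between the two ends.

Three things now have to be known: how high the barrier is, how long the two bonds are at the saddle point, and where that point sits on the path. Each of them needs its own number, and each number needs a stated basis. Barriers are counted from the minimum at the reactant end of the path; unless something else is named they are given in free energy (low modes after Grimme, 1 M), in the gas phase, at PBE0-D3(BJ)/def2-TZVP//B3LYP-D3(BJ)/def2-SVP.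

How high is the climb? The calculation arrives at a barrier of 12.5 kcal/mol in free energy (low modes after Grimme, 1 M) above the minimum at the reactant end of the path at PBE0-D3(BJ)/def2-TZVP//B3LYP-D3(BJ)/def2-SVP in the gas phase. The blind forecast of 10.0 kcal/mol for the barrier in free energy (low modes after Grimme, 1 M) above the minimum at the reactant end of the path at PBE0-D3(BJ)/def2-TZVP//B3LYP-D3(BJ)/def2-SVP in the gas phase was 2.5 kcal/mol too low.

And what waits at the far end of the path? Next comes a reaction energy in free energy (low modes after Grimme, 1 M) between the minima at the two ends of the path at PBE0-D3(BJ)/def2-TZVP//B3LYP-D3(BJ)/def2-SVP in the gas phase that comes to -33.8 kcal/mol.

Is there one saddle point between the two ends, or does an intermediate hide along the way? The path runs in two stages through a single transition state, with no minimum between them. The optimised transition state carries a single imaginary frequency of 230i cm-1. What moves in that mode? H3-C8 makes up 99% of the stretching of the two forming and breaking bonds in the imaginary mode, and B3-H3 makes up 1% of the stretching of the two forming and breaking bonds in the imaginary mode.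

Now the distances, starting at the carbon end, where the hydrogen has to arrive. The new bond settles at H3-C8 at 1.10 Å at the product end of the path, and the saddle point has H3-C8 at 2.09 Å at the transition state. The forecast of 1.50 Å for H3-C8 was 0.59 Å too short.

What about the bond that has to go? The boron end begins with B3-H3 at 1.22 Å at the reactant end of the path, and the stretch reaches B3-H3 at 1.24 Å at the transition state. The forecast of 1.34 Å for B3-H3 was 0.10 Å too long, which counts as a hit.

Distances alone leave open how far the bonding has changed at that point, so a second measure has to be brought in. By bond order is meant the Wiberg bond order in the IAO basis, by charge the IAO charge, at B3LYP-D3(BJ)/def2-SVP. For the two bonds that carry H3, the saddle point has a bond order of 0.06 for H3-C8 at the transition state and a bond order of 0.88 for B3-H3. The two bonds to O2 stand at a bond order of 1.52 for C8-O2 and a bond order of 0.54 for B3-O2. On the scale of the whole path, H3-C8 has made 4% of its change in bond order, and B3-H3 has made 9% of its change in bond order. The two forming and breaking bonds have made 6% of their change in bond order on average.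

Where, then, does the saddle point sit along the path? The blind forecast that the transition state would be central does not hold: the transition state is early.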